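The reaction as drawn is `CC(C)/[CH:3]=[S+:1]/[O-:8].c1csc([CH:6]=[CH2:9])n1>>CC(C)[C@H:3]1[S:1][O:8][CH2:9][C@@H:6]1c1nccs1`. On the left, C3 carries one hydrogen and the isopropyl group and stands in a double bond to S1. S1 bears the formal positive charge, and O8, bound to S1 alone, bears the formal negative charge. The three atoms C3, S1 and O8 thus form a chain whose two ends are C3 and O8. In the vinyl partner the thiazole ring sits on C6, attached through the ring carbon that lies between its sulfur and its nitrogen. C6 also carries one hydrogen and stands in a double bond to C9, and C9 is a methylene end with two hydrogens and no other group. The vinyl unit therefore offers two distinct ends, one bearing the ring and one bare. The product as drawn shows how the ends are paired: C3 is joined to C6, and O8 is joined to C9. Two bonds form, and no bond is drawn as broken. S1 makes no new bond; it remains between C3 and O8, and the formal charges on S1 and O8 are gone from the drawing. C3-S1 drops to a single bond, and C6-C9 drops to a single bond. The isopropyl group and the thiazole ring thereby stand on neighbouring carbons, C3 and C6, while O8 is attached to the unsubstituted C9. Each of C3 and C6 now has four different substituents, and the product is drawn with a defined configuration at both. At the saddle point the reacting atoms form a ring of five atoms, and the shape is exo.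

Each number in a solvent rests on single points at the gas-phase geometries, in electronic energy at B3LYP-D3(BJ)/def2-SVP, and is set against the gas phase; the barrier is counted from the complex of the two partners; up to 0.5 kcal/mol counts as about the same. For this step the calculation finds a barrier of 15.6 kcal/mol in the gas phase. In acetonitrile the conductor-like model raises the barrier by 1.3 kcal/mol and SMD raises it by 0.3 kcal/mol: the second counts as about the same as in the gas phase. In toluene the conductor-like model raises the barrier by 0.7 kcal/mol and SMD leaves it unchanged to the tenth of a kcal/mol: the second counts as about the same as in the gas phase. In the conductor-like model the barrier comes out 0.6 kcal/mol higher in acetonitrile than in toluene. By charge is meant the IAO charge. The labelled atoms are C3, S1 and O8 of the isopropyl partner and C6 and C9 of the vinyl partner; at them C3-C6 forms, O8-C9 forms, C3-S1 drops to a single bond and C6-C9 drops to a single bond. At the transition state the labelled atoms bear 0.55 e less charge, signs aside, than at the reactant end of the path. In every 100 steps computed alike whose labelled atoms bear over 0.10 e less charge, signs aside, at the transition state, acetonitrile in the conductor-like model lowers the barrier in 30, raises it in 35 and leaves it about the same in 35: this step belongs to the 35 with the higher barrier; in SMD acetonitrile leaves this step's barrier about the same. The def2-SVP basis is too small for the bonds of oxidised sulfur. On the same geometries the more reliable ωB97M-V/def2-TZVP gives this step a gas-phase barrier of 24.5 kcal/mol.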